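I start with two molecules and nothing else: `O=C=C(Cl)Cl` and `C#CC(F)F`. Both paths begin from this same pair. I need the atoms named, so I write them with labels: `O=[C:8]=[C:2](Cl)Cl` and `FC(F)[C:9]#[CH:1]`. In the first molecule, C8 is the carbonyl carbon and C2 carries the two chlorines. In the second, C9 carries the difluoromethyl group and C1 carries the hydrogen.

Two carbons on one side, two on the other. Two pairings are possible, and that is the whole fork. In one path the substituted carbon goes to the carbonyl carbon: `O=[C:8]=[C:2](Cl)Cl.FC(F)[C:9]#[CH:1]>>O=[C:8]1[C:2](Cl)(Cl)[CH:1]=[C:9]1C(F)F`. Here C8-C9 forms and C2-C1 forms. In the other path the unsubstituted carbon goes to the carbonyl carbon: `O=[C:8]=[C:2](Cl)Cl.FC(F)[C:9]#[CH:1]>>O=[C:8]1[C:2](Cl)(Cl)[C:9](C(F)F)=[CH:1]1`. Here C8-C1 forms and C2-C9 forms.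

Either way the product holds a four-membered ring. The products are `O=[C:8]1[C:9](C(F)F)=[CH:1][C:2]1(Cl)Cl` and `O=[C:8]1[CH:1]=[C:9](C(F)F)[C:2]1(Cl)Cl`. I compare them atom by atom. In the first, the difluoromethyl group stands on the ring carbon bonded to C8. In the second, it stands on the ring carbon bonded to C2. On both paths, C2-C8 drops to a single bond, and the triple bond between C1 and C9 ends as a double bond.

I now have three open questions. How far has each new bond come at the transition state? What barrier does each path have? What sets the two transition states apart?

I take the bonds now. The charges are IAO charges and the bond orders are of Wiberg's kind, in the IAO basis, at B3LYP-D3(BJ)/def2-SVP. I begin with the substituted-carbon path. C2-C1 stands at 12% of its change in bond order at the transition state of the substituted carbon to carbonyl carbon path, and C8-C9 stands at 47% of its change in bond order. Now the unsubstituted-carbon path, with the same question. C2-C9 stands at 12% of its change in bond order at the transition state of the unsubstituted carbon to carbonyl carbon path, and C8-C1 stands at 49% of its change in bond order.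

Next come the heights, and both paths share one zero. The setting, unless another is named: electronic energy, ωB97M-V/def2-TZVP//B3LYP-D3(BJ)/def2-SVP, the gas phase, with a barrier measured from the separated molecules. I set the two paths side by side. Going from the unsubstituted carbon to carbonyl carbon path to the substituted carbon to carbonyl carbon path lowers the barrier in electronic energy above the separated molecules at ωB97M-V/def2-TZVP//B3LYP-D3(BJ)/def2-SVP in the gas phase by 1.1 kcal/mol, from 22.5 kcal/mol to 21.4 kcal/mol. On the fork itself, the substituted carbon to carbonyl carbon path is favoured over the unsubstituted carbon to carbonyl carbon path, of the paths computed.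

I move to the third question and take it one part at a time. Where does the transition state stand along each path? The transition state is early in both paths. Which new bond has come further on each path? At the transition state of the substituted carbon to carbonyl carbon path, C8-C9 is further along than C2-C1. At the transition state of the unsubstituted carbon to carbonyl carbon path, C2-C9 is less advanced than C8-C1.

Now the charges, beginning with the two carbons of the first molecule. The two paths are about the same in the charge on C2 and the charge on C8, all at the transition state. I turn to the two carbons of the triple bond. On the substituted-carbon path the calculation has -0.03 e on C9 at the transition state of the substituted carbon to carbonyl carbon path and -0.06 e on C1. On the unsubstituted-carbon path it has -0.13 e on C1 at the transition state of the unsubstituted carbon to carbonyl carbon path and 0.05 e on C9.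

What about the two products? The reaction energy in electronic energy between the separate, relaxed molecules of the two sides at ωB97M-V/def2-TZVP//B3LYP-D3(BJ)/def2-SVP in the gas phase on the unsubstituted carbon to carbonyl carbon path, -55.6 kcal/mol, and that on the substituted carbon to carbonyl carbon path, -55.5 kcal/mol, are about the same.

One more check remains. How far does the gap hang on the method? The barrier in electronic energy above the separated molecules at B3LYP-D3(BJ)/def2-SVP in the gas phase on the unsubstituted carbon to carbonyl carbon path, 14.6 kcal/mol, and that on the substituted carbon to carbonyl carbon path, 14.4 kcal/mol, are about the same.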